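Looking only at `c1coc(/[CH:7]=[CH:5]/[CH:2]=[CH2:9])c1.FC(F)C[CH:6]=[O:3]>>FC(F)C[C@H:6]1[CH2:9][CH:2]=[CH:5][C@@H:7](c2ccco2)[O:3]1`, how high is the barrier, and what does the transition state look like?

The forecaster reasoned that the furyl ring on C7 would feed electron density along the chain and make the remote carbon C9 the nucleophilic end. It reasoned that the difluoromethyl group of the aldehyde would pull electron density away from C6 and make that carbon a stronger electrophile. So the pairing of C9 with C6 should be the main interaction, and that bond was expected to be considerably more developed at the transition state than the carbon-oxygen bond. The forecaster judged that the oxygen end would trail because oxygen should be the less willing partner in forming a new sigma bond at this stage. It thought C7 would be shielded by the furyl substituent. The forecaster expected a long distance for C7-O3 and a shorter one for C9-C6. The forecaster concluded that the transition state would be central overall since the carbon-carbon bond should be genuinely advanced. For the height, the forecaster argued that the electrophilic aldehyde and the donor-bearing chain should lower the cost of the step.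

Now let us read the drawing with care before we open the calculation. As drawn, from left to right, this step is a hetero-Diels-Alder reaction of a diene with a heterodienophile. Partner A is `[CH2:9]=[CH:2]/[CH:5]=[CH:7]/c1ccco1`, which bears C2, C5, C7 and C9, and partner B is `[O:3]=[CH:6]CC(F)F`, which bears O3 and C6. Walk along partner A and you meet C7, C5, C2 and C9, with double bonds between C7 and C5 and between C2 and C9. The furan ring hangs on C7, and C9 is the methylene end. In partner B, a methylene group links the difluoromethyl group to the carbonyl carbon C6, and O3 is the carbonyl oxygen. The drawn product has a six-membered ring made of O3, C6, C9, C2, C5 and C7. Two bonds form, C9-C6 and C7-O3. C2-C5 rises to a double bond, while C9-C2, C5-C7 and C6-O3 each drop to a single bond.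

Let us begin with the saddle point itself, which carries a single imaginary frequency of 471i cm-1. The path has a single stage. The reacting atoms form a ring of six atoms there, in the endo arrangement.

Take the carbon-carbon contact next: the optimised structure has C9-C6 measuring 1.88 Å at the transition state, and the forecast of 2.05 Å for C9-C6 came out 0.17 Å too long. At the oxygen end, the same structure has C7-O3 measuring 2.26 Å, and the forecast of 2.40 Å for C7-O3 came out 0.14 Å too long, which counts as a hit. For comparison, the path finishes with C9-C6 measuring 1.53 Å at the product end of the path and C7-O3 measuring 1.43 Å.

Lengths are one view of the saddle point, and electrons give another: by bond order is meant the Wiberg bond order in the IAO basis, by charge the IAO charge, at B3LYP-D3(BJ)/def2-SVP. On that scale, C9-C6 stands at 57% of its change in bond order at the transition state, and C7-O3 stands at 24% of its change in bond order. The two forming bonds have made 40% of their change in bond order on average. The bonds of the old framework are in motion too, and the saddle point has C2-C5 with a bond order of 1.45, C9-C2 with a bond order of 1.32 and C5-C7 with a bond order of 1.41. Partner B contributes C6-O3 with a bond order of 1.40.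

The blind forecast that the transition state would be central holds: the saddle point is central. Now compare the two new bonds directly: the bond order of C7-O3 at the transition state, 0.23, is smaller than that of C9-C6, 0.57, and along the path C7-O3 lags behind C9-C6. The motion across the saddle point divides in its own way: C9-C6 makes up 85% of the stretching of the two forming bonds in the imaginary mode, and C7-O3 makes up 15% of the stretching of the two forming bonds in the imaginary mode.

That leaves the energy: unless something else is named, an energy here is an electronic energy at ωB97M-V/def2-TZVP on geometries from B3LYP-D3(BJ)/def2-SVP in the gas phase and a barrier is counted from the separated molecules. Seen from end to end, the step has a reaction energy of -25.4 kcal/mol at ωB97M-V/def2-TZVP//B3LYP-D3(BJ)/def2-SVP in the gas phase, in electronic energy, between the separate, relaxed molecules of the two sides. The climb to the saddle point can be taken apart into what each partner pays to change shape and what the two get back from each other. The 24.1 kcal/mol of electronic energy to distort partner A, the 20.3 kcal/mol of electronic energy to distort partner B and the electronic interaction energy of -28.1 kcal/mol between them add up to the barrier of 16.3 kcal/mol in electronic energy above the separated molecules at B3LYP-D3(BJ)/def2-SVP in the gas phase. For the height you asked about, the calculation arrives at a barrier of 22.6 kcal/mol at ωB97M-V/def2-TZVP//B3LYP-D3(BJ)/def2-SVP in the gas phase, in electronic energy, above the separated molecules, and the blind forecast of 22.0 kcal/mol for the barrier in electronic energy above the separated molecules at ωB97M-V/def2-TZVP//B3LYP-D3(BJ)/def2-SVP in the gas phase came out 0.6 kcal/mol too low, which counts as a hit.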